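Take a look at the left-hand side of `C[N+:4](=[CH2:10])[CH-:9]/[CH:1]=[CH:8]\[CH3:2]>>C[N:4]([CH3:10])/[CH:9]=[CH:1]\[CH:8]=[CH2:2]`, and start with the neighbours of the reacting atoms. C10 is a methylene end, doubly bonded to N4, and N4 also carries a methyl group and a formal positive charge. The other carbon neighbour of interest on N4 is C9, which bears the formal negative charge and is joined to C1. C1 is doubly bonded to C8, and C8 carries the methyl group whose carbon is C2. That carbon holds the travelling hydrogen, H2.

As drawn, from left to right, this step is a [1,6] shift of hydrogen from a methyl group, cis to the dipole on the far carbon of the vinyl group, to the methylene end of a vinyl azomethine ylide, giving an N-methyl-1-aminodiene.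

What has to change? The H2-C2 bond breaks and the H2-C10 bond forms. As drawn, C2-C8 rises to a double bond and C1-C9 rises to a double bond, while C8-C1 drops to a single bond and N4-C10 drops to a single bond. So you have one hydrogen moving between the two ends of the chain, and the chain between them rewriting its bonds in the same step.

Two questions stand open. How high is the climb for this hydrogen? And from which point do you count it?

Here the level is ωB97M-V/def2-TZVP//B3LYP-D3(BJ)/def2-SVP in the gas phase, energies are told in electronic energy and a barrier is measured from the reactant at its lowest located minimum, save where something else is named. For this saddle point the calculation gives a barrier of 8.5 kcal/mol at ωB97M-V/def2-TZVP//B3LYP-D3(BJ)/def2-SVP in the gas phase, in electronic energy, above the reactant at its lowest located minimum.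

Is that the one number you can quote? You have a second starting point: the minimum that the path itself reaches on the reactant side. Same saddle point, other zero. The climb now comes out as a barrier of 6.3 kcal/mol at ωB97M-V/def2-TZVP//B3LYP-D3(BJ)/def2-SVP in the gas phase, in electronic energy, above the minimum at the reactant end of the path.

Now hold the geometries still and change the level. What does each one give? The barrier in electronic energy above the reactant at its lowest located minimum in the gas phase, always with the saddle point and the minima on both sides as optimised at B3LYP-D3(BJ)/def2-SVP, comes to 6.3 kcal/mol at B3LYP-D3(BJ)/def2-SVP, 8.3 kcal/mol at B3LYP/6-31G(d), 8.2 kcal/mol at M06-2X/6-311+G(d,p), 5.7 kcal/mol at ωB97X-D/def2-SVP and 8.5 kcal/mol at ωB97M-V/def2-TZVP.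

How far does each value sit from the one at the level of the geometry? Going from B3LYP-D3(BJ)/def2-SVP to B3LYP/6-31G(d)//B3LYP-D3(BJ)/def2-SVP, in electronic energy in the gas phase, raises the barrier, counted from the reactant at its lowest located minimum, by 2.0 kcal/mol. Next in line, going from B3LYP-D3(BJ)/def2-SVP to M06-2X/6-311+G(d,p)//B3LYP-D3(BJ)/def2-SVP, in electronic energy in the gas phase, raises the barrier, counted from the reactant at its lowest located minimum, by 1.9 kcal/mol. For the third comparison, going from B3LYP-D3(BJ)/def2-SVP to ωB97X-D/def2-SVP//B3LYP-D3(BJ)/def2-SVP, in electronic energy in the gas phase, moves the barrier, counted from the reactant at its lowest located minimum, by 0.6 kcal/mol: the two values count as about the same.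

Where does the step lead? It leads to `C=C/C=C\N(C)C`, the product as drawn. The step has a reaction energy of -25.0 kcal/mol at ωB97M-V/def2-TZVP//B3LYP-D3(BJ)/def2-SVP in the gas phase, in electronic energy, between the minima at the two ends of the path. The path shows a reaction energy of -21.8 kcal/mol at B3LYP-D3(BJ)/def2-SVP in the gas phase, in electronic energy, between the minima at the two ends of the path.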